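Notes to self on this one, ring first. At the saddle point of `Cl[C:9]([CH:7]=[CH2:2])=[CH2:1].CS(=O)(=O)[C:6]#[C:5]c1ccccc1>>CS(=O)(=O)[C:6]1=[C:5](c2ccccc2)[CH2:1][C:9](Cl)=[CH:7][CH2:2]1` the reacting atoms form a ring of six atoms. Four of them, C1, C9, C7 and C2, come from `[CH2:2]=[CH:7][C:9](=[CH2:1])Cl`, which carries the chlorine on C9. The other two, C5 and C6, are the alkyne carbons of `CS(=O)(=O)[C:6]#[C:5]c1ccccc1`: C5 bears the phenyl group and C6 the methylsulfonyl group. Reading the drawing across the arrow, two bonds form, C2-C6 and C1-C5. C7-C9 rises to a double bond, while C2-C7 and C9-C1 each drop to a single bond. C6-C5, drawn triple on the left, is drawn double on the right.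

The step drawn here, read from left to right, is a Diels-Alder reaction with an alkyne as the dienophile. A second start with the sulfonyl group turned by a quarter turn about its bond to the alkyne carbon led to another saddle point, higher in electronic energy (b3lyp-d3bj with def2-svp), so the saddle point given here is the lower of the two found, and its barrier is not shown to be the lowest.

The saddle point and the minima on both sides were optimised at B3LYP-D3(BJ)/def2-SVP, and every other level here is a single point on those geometries. Open for me: how high is the barrier at the optimisation level, what do the two single-point levels give for it, what do all three give for the reaction energy, and how far does each single-point barrier lie from the first one?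

One convention before any energy: here the level is B3LYP-D3(BJ)/def2-SVP in the gas phase, energies are told in electronic energy and a barrier is measured from the separated molecules, save where something else is named.

For the optimisation level itself, the calculation finds a 7.0 kcal/mol barrier at B3LYP-D3(BJ)/def2-SVP in the gas phase, in electronic energy, above the separated molecules. The first single-point level gives an 11.9 kcal/mol barrier at M06-2X/6-311+G(d,p)//B3LYP-D3(BJ)/def2-SVP in the gas phase, in electronic energy, above the separated molecules. The second single-point level brings a 15.0 kcal/mol barrier at ωB97M-V/def2-TZVP//B3LYP-D3(BJ)/def2-SVP in the gas phase, in electronic energy, above the separated molecules.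

Now the whole step, from the reactants on the left to the product on the right. The optimisation level has a reaction energy of -72.4 kcal/mol at B3LYP-D3(BJ)/def2-SVP in the gas phase, in electronic energy, between the separate, relaxed molecules of the two sides. The first single-point level returns a reaction energy of -70.0 kcal/mol at M06-2X/6-311+G(d,p)//B3LYP-D3(BJ)/def2-SVP in the gas phase, in electronic energy, between the separate, relaxed molecules of the two sides. The second single-point level returns a reaction energy of -67.7 kcal/mol at ωB97M-V/def2-TZVP//B3LYP-D3(BJ)/def2-SVP in the gas phase, in electronic energy, between the separate, relaxed molecules of the two sides.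

Last come the shifts in the barrier, taken in the same order of levels. Going from B3LYP-D3(BJ)/def2-SVP to M06-2X/6-311+G(d,p)//B3LYP-D3(BJ)/def2-SVP, in electronic energy in the gas phase, raises the barrier, counted from the separated molecules, by 4.9 kcal/mol. For the second single-point level, going from B3LYP-D3(BJ)/def2-SVP to ωB97M-V/def2-TZVP//B3LYP-D3(BJ)/def2-SVP, in electronic energy in the gas phase, raises the barrier, counted from the separated molecules, by 8.0 kcal/mol.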